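`C[S:3]c1ccccc1F.C1CC1[C:1](=[O:8])[O:6][OH:5]`

S3 carries a methyl group and a phenyl ring, and that ring has a fluorine on the carbon next to the one bonded to S3. On the other partner, C1 carries a cyclopropyl group, a double bond to O8 and a single bond to O6. O6 is bonded to O5, and O5 carries H5. The step as drawn is `C[S:3]c1ccccc1F.C1CC1[C:1](=[O:8])[O:6][OH:5]>>C[S@@:3](c1ccccc1F)=[O:5].C1CC1[C:1]([OH:8])=[O:6]`.

The step drawn here, read from left to right, is an oxidation of a sulfide or thiophene at sulfur by a peracid.

Which bonds have to change? Two form, S3-O5 and H5-O8, and two break, O5-H5 and O5-O6. In the same step C1-O8 drops to a single bond and O6-C1 rises to a double bond. The oxygen that S3 receives is O5, and the acid that leaves keeps O6, O8 and H5.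

How hard should this be, judged from the structures alone? The forecaster pictured one compact cyclic motion with little charge separation. It reasoned that the aryl ring and its ortho fluorine would make S3 a slightly less willing nucleophile than the sulfur of a dialkyl sulfide. It argued that the cyclopropyl group would make O5 a little less electrophilic than in a peracid with withdrawing groups. Each effect should add a small amount to the barrier.

How much energy should the step set free? The forecaster reasoned that the step would trade a weak oxygen-oxygen single bond for a strong, polarized sulfur-oxygen bond. It judged the transfer of H5 to be roughly neutral. It concluded that the exchange should be strongly exothermic.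

How high is the barrier in the calculation? Energies are given in electronic energy at ωB97M-V/def2-TZVP//B3LYP-D3(BJ)/def2-SVP in the gas phase, unless something else is named, and a barrier is counted from the separated molecules. On that footing the calculation gives a barrier of 16.5 kcal/mol in electronic energy above the separated molecules at ωB97M-V/def2-TZVP//B3LYP-D3(BJ)/def2-SVP in the gas phase. The blind forecast of 14.0 kcal/mol for the barrier in electronic energy above the separated molecules at ωB97M-V/def2-TZVP//B3LYP-D3(BJ)/def2-SVP in the gas phase lies 2.5 kcal/mol under the calculated value.

Does that height stay put on the same geometries when the method changes? The barrier in electronic energy above the separated molecules in the gas phase, always with the saddle point and the minima on both sides as optimised at B3LYP-D3(BJ)/def2-SVP, comes to 4.8 kcal/mol at B3LYP-D3(BJ)/def2-SVP, 6.0 kcal/mol at B3LYP-D3(BJ)/def2-TZVP, 15.6 kcal/mol at ωB97X-D/def2-SVP and 16.5 kcal/mol at ωB97M-V/def2-TZVP. Two of those entries can also be read as shifts. Set against B3LYP-D3(BJ)/def2-SVP, B3LYP-D3(BJ)/def2-TZVP//B3LYP-D3(BJ)/def2-SVP raises the barrier, counted from the separated molecules, by 1.2 kcal/mol, both in electronic energy in the gas phase. Next, set against B3LYP-D3(BJ)/def2-SVP, ωB97X-D/def2-SVP//B3LYP-D3(BJ)/def2-SVP raises the barrier, counted from the separated molecules, by 10.9 kcal/mol, both in electronic energy in the gas phase.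

What does a surrounding continuum do to the barrier? Going from the gas phase to a conductor-like polarizable continuum model of acetonitrile at B3LYP-D3(BJ)/def2-SVP, in electronic energy, lowers the barrier, counted from the separated molecules, by 1.2 kcal/mol. Next, going from the gas phase to the SMD (solvation model based on density) continuum model of acetonitrile at B3LYP-D3(BJ)/def2-SVP, in electronic energy, moves the barrier, counted from the separated molecules, by 0.7 kcal/mol, which counts as about the same. For the second medium, going from the gas phase to a conductor-like polarizable continuum model of toluene at B3LYP-D3(BJ)/def2-SVP, in electronic energy, moves the barrier, counted from the separated molecules, by 0.5 kcal/mol, which counts as about the same. Then, going from the gas phase to the SMD (solvation model based on density) continuum model of toluene at B3LYP-D3(BJ)/def2-SVP, in electronic energy, moves the barrier, counted from the separated molecules, by 0.9 kcal/mol, which counts as about the same.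

Where does the step lead? The path ends with a reaction energy in electronic energy between the minima at the two ends of the path at ωB97M-V/def2-TZVP//B3LYP-D3(BJ)/def2-SVP in the gas phase that comes to -50.7 kcal/mol. The geometry's own method gives a reaction energy in electronic energy between the minima at the two ends of the path at B3LYP-D3(BJ)/def2-SVP in the gas phase that comes to -41.7 kcal/mol. The calculation also holds a reaction energy in electronic energy between the separate, relaxed molecules of the two sides at ωB97M-V/def2-TZVP//B3LYP-D3(BJ)/def2-SVP in the gas phase that comes to -43.5 kcal/mol. The blind forecast of -56.0 kcal/mol for the reaction energy in electronic energy between the separate, relaxed molecules of the two sides at ωB97M-V/def2-TZVP//B3LYP-D3(BJ)/def2-SVP in the gas phase lies 12.5 kcal/mol under the calculated value.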